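`N#CC/[N:8]=[CH:3]/[CH:6]=[CH:1]\[CH3:5]`

A: H5-N8 has to form and H5-C5 has to break, as `N#CC/[N:8]=[CH:3]/[CH:6]=[CH:1]\[CH3:5]>>N#CC[NH:8]/[CH:3]=[CH:6]\[CH:1]=[CH2:5]` draws it.

B: Read the left side for me.

A: On the left, C5 is a methyl carbon bound to C1, and H5 is one of its three hydrogens. The chain runs from C5 through C1, C6 and C3 to N8. N8 has no hydrogen there, its double bond goes to C3, and it also carries the cyanomethyl group.

B: Now the right side.

A: On the right, the former H5 stands on N8, C5 is a methylene end, and the cyanomethyl group is still on N8. Each of C1, C6 and C3 carries one hydrogen on both sides of the arrow, and neither side has a formal charge.

B: Then the drawing changes other bonds too. Name them.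

A: C5-C1 rises to a double bond and C6-C3 rises to a double bond, while C1-C6 drops to a single bond and C3-N8 drops to a single bond.

B: What kind of step is that?

A: The step drawn here, read from left to right, is a [1,5] sigmatropic shift of hydrogen from a methyl group, cis to the imine carbon and facing the lone pair of nitrogen, to the nitrogen of a 1-azadiene, giving a dienamine.

B: The atoms to watch are H5, C5 and N8. On what footing do we count energies and bond orders?

A: Unless something else is named, barriers are counted from the minimum at the reactant end of the path and given in electronic energy, in the gas phase, at B3LYP-D3(BJ)/def2-SVP. Bond orders are Wiberg bond orders in the IAO basis and charges are IAO charges.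

B: Then go along the path from the reactant end.

A: For H5 with N8 and C5, once 25% of the stretch of the path in which the bonds change lies behind, the electronic energy at B3LYP-D3(BJ)/def2-SVP in the gas phase has come to 19.1 kcal/mol above the minimum at the reactant end of the path; H5-N8 measures 1.61 Å (bond order 0.17), H5-C5 measures 1.16 Å (0.75).

B: Where does the transition state lie?

A: The transition state lies at 42% of the stretch of the path in which the bonds change.

B: How high does it stand?

A: The climb comes out as a barrier of 26.7 kcal/mol in electronic energy above the minimum at the reactant end of the path at B3LYP-D3(BJ)/def2-SVP in the gas phase. Beside it stands a barrier of 30.4 kcal/mol in electronic energy above the minimum at the reactant end of the path at ωB97M-V/def2-TZVP//B3LYP-D3(BJ)/def2-SVP in the gas phase.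

B: How far have H5-N8 and H5-C5 changed in bond order there?

A: The two forming and breaking bonds have made 51% of their change in bond order at the transition state, on average: by that measure (under 40% early, over 60% late) it is central; where it lies on the way, in per cent of the stretch, is another measure. Along the path the bonds change in one stage.

B: Now keep to H5, N8 and C5.

A: Back on H5-N8 and H5-C5, once 76% of the stretch of the path in which the bonds change lies behind, the electronic energy at B3LYP-D3(BJ)/def2-SVP in the gas phase has come to 14.2 kcal/mol above the minimum at the reactant end of the path; H5-N8 measures 1.03 Å (bond order 0.80), H5-C5 measures 1.81 Å (0.09). The point at 76% of that stretch is not the path's end: its energy stands 11.0 kcal/mol above the minimum at the product end of the path. The calculation gives a reaction energy of 3.2 kcal/mol in electronic energy between the minima at the two ends of the path at B3LYP-D3(BJ)/def2-SVP in the gas phase.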